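`C[Si](C)(C)[N:4]=[N+:1]=[N-:5].Brc1ccc([C:8]#[CH:3])cc1`

Let us look at what is on the board, with the trimethylsilyl group on N4 and the bromophenyl ring on C8: `C[Si](C)(C)[N:4]=[N+:1]=[N-:5].Brc1ccc([C:8]#[CH:3])cc1>>C[Si](C)(C)[n:4]1[n:1][n:5][cH:3][c:8]1-c1ccc(Br)cc1`. N5 stands at the free end of the azide chain, and C3 bears just its hydrogen. The step drawn here, read from left to right, is a 1,3-dipolar cycloaddition of an azide to an alkyne. Reading across the arrow, N4-C8 and N5-C3 form, and the ring that closes holds five atoms: N4, N1, N5, C3 and C8. The silyl group and the bromophenyl ring end up on neighbouring ring atoms.

What should such a step cost? The forecaster reasoned that the alkyne had no activation beyond its conjugation with the aryl ring. It expected the silyl group next to the aryl ring at the forming N4-C8 bond to push the barrier up. The forecaster reasoned that two pi bonds traded for two sigma bonds and a new ring should make the step strongly downhill. It expected the same pair of neighbours to erode that gain slightly.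

We need a common ruler before any energy goes on the board. What follows is electronic energy at ωB97M-V/def2-TZVP on geometries from B3LYP-D3(BJ)/def2-SVP in the gas phase, with each barrier counted from the separated molecules, wherever nothing else is named. The climb to the saddle point comes out as a barrier of 20.7 kcal/mol above the separated molecules, in electronic energy at ωB97M-V/def2-TZVP//B3LYP-D3(BJ)/def2-SVP in the gas phase. The blind forecast of 26.0 kcal/mol for the barrier in electronic energy above the separated molecules at ωB97M-V/def2-TZVP//B3LYP-D3(BJ)/def2-SVP in the gas phase lies 5.3 kcal/mol over the calculated value.

Now we walk through the kinds of energy. Adding zero-point energy, we write a barrier of 21.3 kcal/mol above the separated molecules, in electronic energy with zero-point energy at ωB97M-V/def2-TZVP//B3LYP-D3(BJ)/def2-SVP in the gas phase. Passing to enthalpy, we have a barrier of 21.0 kcal/mol above the separated molecules, in enthalpy at ωB97M-V/def2-TZVP//B3LYP-D3(BJ)/def2-SVP in the gas phase. Free energy brings a barrier of 33.7 kcal/mol above the separated molecules, in free energy (harmonic, 1 atm) at ωB97M-V/def2-TZVP//B3LYP-D3(BJ)/def2-SVP in the gas phase.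

The treatment of low modes after Grimme gives each vibration an entropy between that of a harmonic oscillator and that of a free rotor, closer to the rotor the softer the vibration, while zero-point energy and enthalpy stay harmonic. With that treatment we arrive at a barrier of 35.1 kcal/mol above the separated molecules, in free energy (low modes after Grimme, 1 atm) at ωB97M-V/def2-TZVP//B3LYP-D3(BJ)/def2-SVP in the gas phase. The standard state comes next, with a barrier of 31.8 kcal/mol above the separated molecules, in free energy (harmonic, 1 M) at ωB97M-V/def2-TZVP//B3LYP-D3(BJ)/def2-SVP in the gas phase. For the low modes after Grimme, the same change of standard state brings a barrier of 33.2 kcal/mol above the separated molecules, in free energy (low modes after Grimme, 1 M) at ωB97M-V/def2-TZVP//B3LYP-D3(BJ)/def2-SVP in the gas phase.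

Where do we start counting? The two partners can also start from their complex, and then we write a barrier of 26.4 kcal/mol above the complex of the two partners, in electronic energy at ωB97M-V/def2-TZVP//B3LYP-D3(BJ)/def2-SVP in the gas phase. From that same complex, the free energy with the low modes after Grimme brings a barrier of 27.7 kcal/mol above the complex of the two partners, in free energy (low modes after Grimme, 1 atm) at ωB97M-V/def2-TZVP//B3LYP-D3(BJ)/def2-SVP in the gas phase.

Where does the step lead? The path ends with a -60.2 kcal/mol reaction energy between the minima at the two ends of the path, in electronic energy at ωB97M-V/def2-TZVP//B3LYP-D3(BJ)/def2-SVP in the gas phase. The geometry calculation has a -57.7 kcal/mol reaction energy between the minima at the two ends of the path, in electronic energy at B3LYP-D3(BJ)/def2-SVP in the gas phase. The two sides show a -66.0 kcal/mol reaction energy between the separate, relaxed molecules of the two sides, in electronic energy at ωB97M-V/def2-TZVP//B3LYP-D3(BJ)/def2-SVP in the gas phase. The blind forecast of -60.0 kcal/mol for the reaction energy in electronic energy between the separate, relaxed molecules of the two sides at ωB97M-V/def2-TZVP//B3LYP-D3(BJ)/def2-SVP in the gas phase lies 6.0 kcal/mol over the calculated value.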